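Look first at what sits around the reacting atoms. In `Cl[C:6]#[N+:1][O-:7]` a chlorine hangs on C6, which is joined to N1, and N1 carries O7 with its formal negative charge. In `CO[C:2]1=[CH:8]CCC1=O` the alkene runs between C2 and C8. C2 bears the methoxy group and is bonded to the ketone carbon of the ring, and C8 carries a hydrogen and a ring methylene. Which bonds must be made? C6-C8 forms and O7-C2 forms, so a new ring closes onto the carbocycle and you arrive at `CO[C@]12ON=C(Cl)[C@H]1CCC2=O`. At the transition state the reacting atoms form a ring of five atoms.

How high would you put the climb from the drawings alone? The forecaster reasoned that additions of this kind of dipole are generally easy. It reasoned that the chlorine should make the dipole carbon a keener electrophile, which should help it pair with the alkene end fed by the methoxy group. Against that, the forecaster argued that a carbon with four non-hydrogen neighbours would have to be built at the methoxy-bearing position, and that the enone would give up some conjugation. For the reaction energy, the forecaster expected the trade of two pi bonds for two sigma bonds to pay off strongly, and it thought that the fused skeleton would cost little extra.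

Now you need a convention: the level is ωB97M-V/def2-TZVP//B3LYP-D3(BJ)/def2-SVP in the gas phase and the energies are given in electronic energy, unless something else is named; a barrier is counted from the separated molecules. For this saddle point the calculation gives a barrier of 7.6 kcal/mol in electronic energy above the separated molecules at ωB97M-V/def2-TZVP//B3LYP-D3(BJ)/def2-SVP in the gas phase. On the height of the climb, the blind forecast of 12.0 kcal/mol for the barrier in electronic energy above the separated molecules at ωB97M-V/def2-TZVP//B3LYP-D3(BJ)/def2-SVP in the gas phase lies 4.4 kcal/mol over the calculated value. The blind forecast of -42.0 kcal/mol for the reaction energy in electronic energy between the separate, relaxed molecules of the two sides at ωB97M-V/def2-TZVP//B3LYP-D3(BJ)/def2-SVP in the gas phase lies 15.7 kcal/mol over the calculated value.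

What happens when you change the kind of energy? With the vibrational ground level included you get a barrier of 8.3 kcal/mol in electronic energy with zero-point energy above the separated molecules at ωB97M-V/def2-TZVP//B3LYP-D3(BJ)/def2-SVP in the gas phase. The thermal step takes you to a barrier of 7.5 kcal/mol in enthalpy above the separated molecules at ωB97M-V/def2-TZVP//B3LYP-D3(BJ)/def2-SVP in the gas phase. Next comes a barrier of 21.9 kcal/mol in free energy (harmonic, 1 atm) above the separated molecules at ωB97M-V/def2-TZVP//B3LYP-D3(BJ)/def2-SVP in the gas phase. The treatment of low modes after Grimme places each vibration's entropy between that of a harmonic oscillator and that of a free rotor, closer to the rotor the softer the vibration, while zero-point energy and enthalpy stay harmonic. Treated that way, the same saddle point has a barrier of 21.0 kcal/mol in free energy (low modes after Grimme, 1 atm) above the separated molecules at ωB97M-V/def2-TZVP//B3LYP-D3(BJ)/def2-SVP in the gas phase. Change the standard state as well and you read a barrier of 19.1 kcal/mol in free energy (low modes after Grimme, 1 M) above the separated molecules at ωB97M-V/def2-TZVP//B3LYP-D3(BJ)/def2-SVP in the gas phase.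

And other levels on the same geometries? Here on the geometries optimised at B3LYP-D3(BJ)/def2-SVP, the saddle point's and those of the minima on both sides, the barrier in electronic energy above the separated molecules in the gas phase comes to 0.1 kcal/mol at B3LYP-D3(BJ)/def2-SVP, 4.2 kcal/mol at B3LYP-D3(BJ)/def2-TZVP, 6.3 kcal/mol at M06-2X/6-311+G(d,p) and 7.6 kcal/mol at ωB97M-V/def2-TZVP. Against the geometry's own level, going from B3LYP-D3(BJ)/def2-SVP to B3LYP-D3(BJ)/def2-TZVP//B3LYP-D3(BJ)/def2-SVP, in electronic energy in the gas phase, raises the barrier, counted from the separated molecules, by 4.1 kcal/mol. Likewise, going from B3LYP-D3(BJ)/def2-SVP to M06-2X/6-311+G(d,p)//B3LYP-D3(BJ)/def2-SVP, in electronic energy in the gas phase, raises the barrier, counted from the separated molecules, by 6.2 kcal/mol. Last, the media: going from the gas phase to the SMD (solvation model based on density) continuum model of toluene at B3LYP-D3(BJ)/def2-SVP, in electronic energy, raises the barrier, counted from the separated molecules, by 2.0 kcal/mol, and going from the gas phase to the SMD (solvation model based on density) continuum model of acetonitrile at B3LYP-D3(BJ)/def2-SVP, in electronic energy, raises the barrier, counted from the separated molecules, by 2.9 kcal/mol.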